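The forecaster could see the structures and the bonds that change, and could see no number of the calculation: no energy, no length, no charge. The step, with labels on the reacting atoms, is `C1CC1[NH2+:1][BH3-:8].C1CC1[CH:9]=[O:6]>>C1CC1[NH:1][BH2:8].C1CC1[CH2:9][OH:6]`.

As drawn, from left to right, this step is a transfer of two hydrogens from an amine borane to a carbonyl group.

Partner A is `[BH3-:8][NH2+:1]C1CC1`, which bears N1, H1, H8 and B8, and partner B is `[O:6]=[CH:9]C1CC1`, which bears O6 and C9. N1 carries H1 and is bonded to B8, which carries H8. C9 is double-bonded to O6. A cyclopropyl ring stands on N1 and another on C9. H1-O6 and H8-C9 form, H1-N1 and B8-H8 break, and C9-O6 drops to a single bond.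

What should such a step cost? The forecaster reasoned that H8 and H1 would carry opposite polarity. It reasoned that the charge separation left by the departure of H8 would be relieved by the arrival of H1 at O6, and it judged that this would keep the barrier in check. Neither cyclopropyl ring was thought to matter greatly. From this the forecaster guessed a value for the barrier counted from the complex.

What should the saddle point look like? The forecaster reasoned that H8 would reach C9 with a lead because C9 would be the electrophilic site and B8-H8 would be the weaker donor bond. H1 was expected to follow once negative charge had begun to gather on O6. The forecaster concluded that H1-N1 would stay close to its starting length, and that H8-C9 would already be a partly made bond. The forecaster pictured the transition state as central, with the lead of one transfer set against the lag of the other.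

What, then, are the lengths in the optimised saddle point? Take the bond at C9. The calculation has an H8-C9 distance of 1.38 Å at the transition state. The forecast of 1.40 Å for H8-C9 was 0.02 Å too long, which counts as a hit.

Next comes the bond at nitrogen. H1 starts from an H1-N1 distance of 1.03 Å at the reactant end of the path, and the saddle point has an H1-N1 distance of 1.16 Å at the transition state. The forecast of 1.12 Å for H1-N1 was 0.04 Å too short, which counts as a hit.

The remaining two bonds complete the geometry. The optimised structure has an H1-O6 distance of 1.34 Å and a B8-H8 distance of 1.38 Å.

Charges are IAO charges and bond orders are Wiberg bond orders in the IAO basis, at B3LYP-D3(BJ)/def2-SVP. How far along are the bonds at the saddle point? The computed structure has C9-O6 with a bond order of 1.34 at the transition state and B8-N1 with a bond order of 0.91. For the bonds that form, H1-O6 has covered 31% of the way to its product bond order, and H8-C9 has covered 46% of the way to its product bond order. For the bonds that break, H1-N1 has covered 30% of the way to its product bond order, and B8-H8 has covered 48% of the way to its product bond order. On average the four forming and breaking bonds stand at 39% of their change in bond order, with a synchronicity of 0.85 at the transition state. The blind forecast that the transition state would be central does not hold: the saddle point is early.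

What happens to the charges on the boron end? Partner A begins with a charge of -0.36 e on B8 at the reactant end of the path and a charge of -0.05 e on H8. The same two atoms then carry a charge of -0.17 e on B8 at the transition state and a charge of 0.04 e on H8.

What does it take to bring the two partners into this geometry? What follows is free energy (low modes after Grimme, 1 atm) at B3LYP-D3(BJ)/def2-TZVP on geometries from B3LYP-D3(BJ)/def2-SVP in the gas phase, with each barrier counted from the complex of the two partners, wherever nothing else is named. The electronic distortion energy of partner B at B3LYP-D3(BJ)/def2-SVP in the gas phase, 17.0 kcal/mol, is smaller than that of partner A, 21.9 kcal/mol. Against these two costs stands an electronic interaction energy of -38.0 kcal/mol between the two distorted partners at the transition state at B3LYP-D3(BJ)/def2-SVP in the gas phase.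

Which pair of frontier orbitals lies closer in energy? The gap from the HOMO of partner B to the LUMO of partner A at B3LYP-D3(BJ)/def2-SVP, 7.6 eV, is larger than the gap from the HOMO of partner A to the LUMO of partner B at B3LYP-D3(BJ)/def2-SVP, 6.6 eV.

Where does the step end? The two ends of the path are separated by a reaction energy that comes to -9.6 kcal/mol in free energy (low modes after Grimme, 1 atm) between the minima at the two ends of the path at B3LYP-D3(BJ)/def2-TZVP//B3LYP-D3(BJ)/def2-SVP in the gas phase.

How high is the barrier? The barrier in free energy (low modes after Grimme, 1 atm) above the complex of the two partners in the gas phase, always with the saddle point and the minima on both sides as optimised at B3LYP-D3(BJ)/def2-SVP, comes to 14.4 kcal/mol at B3LYP-D3(BJ)/def2-SVP, 16.6 kcal/mol at M06-2X/6-31G(d), 15.0 kcal/mol at M06-2X/def2-TZVP, 17.0 kcal/mol at ωB97X-D/6-311+G(d,p) and 15.8 kcal/mol at B3LYP-D3(BJ)/def2-TZVP. The blind forecast of 19.0 kcal/mol for the barrier in free energy (low modes after Grimme, 1 atm) above the complex of the two partners at B3LYP-D3(BJ)/def2-TZVP//B3LYP-D3(BJ)/def2-SVP in the gas phase was 3.2 kcal/mol too high.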